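`O=c1o[cH:5][cH:3][cH:4][cH:2]1.O=[N+]([O-])c1ccc([C:1]#[CH:7])cc1`

C2-C7 and C5-C1 are the two bonds to make in `O=c1o[cH:5][cH:3][cH:4][cH:2]1.O=[N+]([O-])c1ccc([C:1]#[CH:7])cc1>>O=C1O[C@@H:5]2[CH:3]=[CH:4][C@H:2]1[CH:7]=[C:1]2c1ccc([N+](=O)[O-])cc1`. As drawn, from left to right, this step is a Diels-Alder reaction of a 2-pyrone with an alkyne. The diene is the pyrone `O=c1[cH:2][cH:4][cH:3][cH:5]o1`, a six-membered ring of one oxygen and five carbons, with a carbonyl group on a carbon next to the ring oxygen. Its partner is `[CH:7]#[C:1]c1ccc([N+](=O)[O-])cc1`, a benzene ring with a nitro group para to an alkyne. Along the pyrone, the other four ring carbons run C2, C4, C3, C5. C2 is bonded to the carbonyl carbon, C5 is bonded to the ring oxygen, and each of the four carries one hydrogen. The alkyne carbons are C1, which bears the benzene ring, and C7, which bears one hydrogen. No bond has to be broken outright. With the pyrone ring drawn in alternating bonds, C2-C4 and C3-C5 are double; each drops to a single bond, and C4-C3 rises to a double bond. The C7-C1 triple bond becomes a double bond. The product `O=C1O[C@@H:5]2[CH:3]=[CH:4][C@H:2]1[CH:7]=[C:1]2c1ccc([N+](=O)[O-])cc1` has a new six-membered carbon ring, made up of C1, C7, C2, C4, C3 and C5, and the ester group spans C2 and C5 as a bridge of two atoms. C5 now carries the ring oxygen, a hydrogen, C3 and C1; C2 carries the carbonyl carbon, a hydrogen, C4 and C7. Both are drawn as stereocentres. A barrier is counted from the separated molecules; nothing was optimised in a solvent model: the gas-phase geometries are kept, and the energy in such a model is computed on them as they are; barriers are told in electronic energy, at B3LYP-D3(BJ)/def2-SVP. For this step a barrier of 18.7 kcal/mol in the gas phase stands beside one of 19.2 kcal/mol in a conductor-like polarizable continuum model of toluene: a change of +0.5 kcal/mol. Looking at all 389 counted steps of this class, the median of the shifts is +0.7 kcal/mol, and +0.3 kcal/mol to +1.2 kcal/mol is the span of eight in ten; this step, itself counted, lies within that span. If a further step of this class is in question, the estimate of the barrier in the conductor-like model of toluene is the value in the gas phase plus 0.7 kcal/mol; the margin on that is 0.5 kcal/mol, the farthest that the span runs from its median; that margin is on the change of medium alone; more than half of the median shift is margin here (0.5 kcal/mol of 0.7 kcal/mol): the direction carries to a further step, the size much less so. This step's barrier by the rule is 18.7 kcal/mol plus 0.7 kcal/mol, which is 19.4 kcal/mol, and the calculation in the conductor-like model of toluene has 19.2 kcal/mol, so that 0.2 kcal/mol lies between the two, inside the margin; had nothing been added, 0.5 kcal/mol would lie between the two.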